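Here is the step as drawn: `C/C(C1OCCO1)=[C:1]1/[CH2:4][C:6](=O)[O:3]1>>CC(C1OCCO1)=[C:1]=[O:3].O=[C:6]=[CH2:4]`. The step drawn here, read from left to right, is a [2+2] cycloreversion of a 4-alkylidene beta-lactone to two ketenes. What do you find on the reacting atoms? Start at C1: it carries no hydrogen, and its exocyclic double bond runs to an alkene carbon bearing a methyl group and a five-membered ring with two oxygens, attached through the carbon between those oxygens. Next to C1 you meet C4, a methylene group bonded to C1 and to C6. C6 is the carbonyl carbon of the lactone, and O3 is the ring oxygen that links C6 back to C1. Count the atoms of the lactone ring and you get four. Which bonds break? C4-C1 and C6-O3, which lie opposite each other in that ring. And the other two ring bonds? C4-C6 rises to a double bond, and O3-C1 rises to a double bond. You can now place the atoms in the products. C4 and C6 end up in `C=C=O`. C1 and O3 end up in `CC(=[C:1]=[O:3])C1OCCO1`, where C1 is doubly bonded to O3 and to the carbon bearing the methyl group and the oxygen-containing ring. Barriers are told in electronic energy, at B3LYP-D3(BJ)/def2-SVP; a solvent model enters by single points alone, on the geometries optimised in the gas phase; every barrier is taken from the reactant at its lowest located minimum. This step's barrier is 47.2 kcal/mol in the gas phase and 42.8 kcal/mol in a conductor-like polarizable continuum model of acetonitrile, and the shift is -4.4 kcal/mol. In the class as counted, 55 steps, eight of ten shifts lie from -7.1 kcal/mol to -2.9 kcal/mol, around a median of -4.7 kcal/mol; this step belongs to those counted and lies within that span. As for a further step of this class, the estimate of the barrier in the conductor-like model of acetonitrile is the value in the gas phase less 4.7 kcal/mol; the margin that goes with the estimate is 2.4 kcal/mol, the span's greatest distance from the median; the margin tells how well the one medium's barrier can stand in for the other's, nothing on the continuum model's accuracy; more than half of the median shift is margin here (2.4 kcal/mol of 4.7 kcal/mol): the direction carries to a further step, the size much less so. For the step at hand, 47.2 kcal/mol less 4.7 kcal/mol gives 42.5 kcal/mol; the barrier computed in the conductor-like model of acetonitrile is 42.8 kcal/mol; the gap, 0.3 kcal/mol, lies inside the margin; had nothing been taken off, 4.4 kcal/mol would lie between the two.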